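`O=C1CC[N+:7](=[CH2:4])[N-:8]1.COC[CH:6]=[CH2:5]>>COC[C@H:6]1[CH2:4][N:7]2CCC(=O)[N:8]2[CH2:5]1`

`O=C1CC[N+:7](=[CH2:4])[N-:8]1.C1CC1[CH:6]=[CH2:5]>>O=C1CC[N:7]2[CH2:4][C@@H:6](C3CC3)[CH2:5][N:8]12`

The two reactions drawn here belong to one class: read from left to right, each is a 1,3-dipolar cycloaddition of an azomethine imine to an alkene.

Both reactions start from one and the same partner, `O=C1CC[N+:7](=[CH2:4])[N-:8]1`, a five-membered ring that holds two neighbouring nitrogens, a carbonyl group and two methylene groups. N7 carries the formal plus charge and a double bond out to the methylene carbon C4; N8 carries the formal minus charge and is bonded to the carbonyl carbon. The other partner is in each case a terminal alkene, with C5 as its methylene end and C6 as the carbon that bears a group: `COC[CH:6]=[CH2:5]` in the methoxymethyl member, `C1CC1[CH:6]=[CH2:5]` in the cyclopropyl member. In both reactions C4-C6 forms and N8-C5 forms, while C4-N7 drops to a single bond and C6-C5 drops to a single bond. The one thing changed is the group on C6, an atom that gains a bond. In the methoxymethyl member it is a methylene carrying a methoxy group; in the cyclopropyl member it is a three-membered carbon ring, attached through one of its carbons. The products are `COC[C@H:6]1[CH2:4][N:7]2CCC(=O)[N:8]2[CH2:5]1` and `O=C1CC[N:7]2[CH2:4][C@@H:6](C3CC3)[CH2:5][N:8]12`. Each is a bicycle of two five-membered rings that share the nitrogen-nitrogen bond. The new ring runs N7, C4, C6, C5, N8, and the carbonyl group stays in the old ring.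

One set of geometries, from B3LYP-D3(BJ)/def2-SVP, serves both kinds of energy, and the harmonic frequencies come from there too; the barriers are given at B3LYP-D3(BJ)/def2-SVP, in the gas phase, all of them; the zero of both barriers is the separated molecules; at 1.0 kcal/mol or less a gap counts as too close to call; 298.15 K and 1 atm, ideal gas, are the conditions of the free energies; the free energy, unlike the electronic energy, counts that two separate molecules give up free motion to reach one saddle point. The methoxymethyl member comes to a barrier of 4.2 kcal/mol in electronic energy, the cyclopropyl member to one of 7.6 kcal/mol; the gap is 3.4 kcal/mol, and the lower barrier is the methoxymethyl member's. In free energy the barrier is 19.3 kcal/mol for the methoxymethyl member and 23.1 kcal/mol for the cyclopropyl member, a gap of 3.8 kcal/mol with the methoxymethyl member as the lower. The barriers move by +15.1 kcal/mol for the methoxymethyl member and by +15.5 kcal/mol for the cyclopropyl member between electronic energy and free energy: the gap (the cyclopropyl member's barrier less the methoxymethyl member's) goes from +3.4 kcal/mol to +3.8 kcal/mol and so moves by 0.4 kcal/mol. For the 66 pairs counted in this class, which 96 reactions make up, 15.1 kcal/mol is the median size of a barrier's move and 0.5 kcal/mol that of a gap's; eight of ten gaps move by 1.0 kcal/mol or less; the order that is called in electronic energy, in 42 pairs, stands in free energy in 38, is turned round in none and is too close to call in 4; this pair is one of those counted. Should a further pair of this class come up, what the gap is in electronic energy serves as the estimate in free energy, and eight of ten stay within 1.0 kcal/mol of that; a barrier by itself moves by 15.1 kcal/mol in the median, at least twice as far as a gap (0.5 kcal/mol); how true the harmonic treatment is lies outside these numbers. Here the gap moves by 0.4 kcal/mol, which is within the allowance of 1.0 kcal/mol; and the order stands: the lower barrier is the methoxymethyl member's in electronic energy and in free energy.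

How often such an estimate holds was counted on some computed cases of the class; for further cases it may hold less often.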